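`CC(=O)c1ccc([C:8](=[O:7])[CH:10]=[C:6]=[O:9])cc1.[CH:2]#[CH:5]>>CC(=O)c1ccc(-[c:8]2[o:7][cH:2][cH:5][c:6](=[O:9])[cH:10]2)cc1`

`CC(=O)OC[C:8](=[O:7])[CH:10]=[C:6]=[O:9].[CH:2]#[CH:5]>>CC(=O)OC[c:8]1[o:7][cH:2][cH:5][c:6](=[O:9])[cH:10]1`

Read from left to right, both reactions drawn here are of one class: each is a [4+2] cycloaddition of an alpha-oxoketene with an alkyne to a 4H-pyran-4-one.

The single change between the two structures is the group on C8. In the 4-acetylphenyl member, C8 is bonded to a carbon of a benzene ring that carries an acetyl group at the para position; in the acetoxymethyl member, C8 is bonded to a methylene carbon that carries the oxygen of an acetate ester. The rest of the drawing is the same in both. C8 bears the carbonyl oxygen O7 and is joined to C10, a carbon with one hydrogen. C10 is double-bonded to the ketene carbon C6, which carries O9. The partner in both members is the alkyne, with its triple bond C2-C5.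

Two bonds form, O7-C2 and C6-C5, and no bond breaks outright. O7-C8 drops to a single bond, C10-C6 drops to a single bond, and C8-C10 rises to a double bond. The triple bond C2-C5 becomes a double bond.

C8 keeps the same three neighbours, so the varied group stands on an atom that gains no new bond partner, next to O7, which does. Each product is a pyranone, a six-membered ring with one oxygen. In it, O7 is the ring oxygen between C8 and C2, O9 is the ketone oxygen on C6, and the varied group remains on C8.

Gaps of 1.0 kcal/mol or less are left uncalled; every barrier below is computed at B3LYP-D3(BJ)/def2-SVP in the gas phase; both kinds of energy are computed on one set of geometries, optimised at B3LYP-D3(BJ)/def2-SVP, with the harmonic frequencies from there; the zero of both barriers is the separated molecules; the free energies are for 298.15 K, each molecule taken as an ideal gas at 1 atm; the free energy, unlike the electronic energy, counts that two separate molecules give up free motion to reach one saddle point.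

In electronic energy one finds a barrier of 14.6 kcal/mol for the 4-acetylphenyl member and of 15.9 kcal/mol for the acetoxymethyl member: the two lie 1.3 kcal/mol apart, and the 4-acetylphenyl member has the lower barrier.

The 4-acetylphenyl member's barrier stands at 26.1 kcal/mol and the acetoxymethyl member's at 26.8 kcal/mol in free energy; the gap, 0.7 kcal/mol, is too close to call.

Going from electronic energy to free energy, the barrier of the 4-acetylphenyl member moves by +11.5 kcal/mol, that of the acetoxymethyl member by +10.9 kcal/mol; the gap between the two, counted as the acetoxymethyl member's barrier less the 4-acetylphenyl member's, changes from +1.3 kcal/mol to +0.7 kcal/mol, by 0.6 kcal/mol.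

Across 299 counted pairs of 216 reactions in this class, the sizes of the moves have these medians: 12.7 kcal/mol for a barrier, 0.5 kcal/mol for a gap; for eight of ten gaps the move is 0.8 kcal/mol or less; 196 of the pairs have a gap that is called in electronic energy: in free energy the order is kept in 170 of these, turned round in none and too close to call in 26; this pair is one of those counted.

Should a further pair of this class come up, take the gap in electronic energy as the estimate of the gap in free energy, usually to within 0.8 kcal/mol; the barriers themselves move at least twice as far: 12.7 kcal/mol in the median against 0.5 kcal/mol; these numbers are on the change of the kind of energy alone, not on how true the harmonic treatment is.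

Here the gap moves by 0.6 kcal/mol, which is within the allowance of 0.8 kcal/mol; the order of the two is called in electronic energy and too close to call in free energy.

How often such an estimate holds was counted on some computed cases of the class; for further cases it may hold less often.

Outside that comparison, on the same geometries, the more reliable ωB97M-V/def2-TZVP gives electronic barriers of 22.5 kcal/mol for the 4-acetylphenyl member and 22.5 kcal/mol for the acetoxymethyl member. By those values the two barriers are too close to rank.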